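For the ring closure `C/[N:9]=[C:7](\C)[C:3](N)=[C:2]=O>>C[N:9]1[C:2](=O)[C:3](N)=[C:7]1C`, which bonds change, what barrier do two kinds of calculation give, and what is to be allowed for on a next step of its class? N9-C2 has to be made, and no bond is broken outright. C3-C2 drops to a single bond, C3-C7 rises to a double bond, and C7-N9 drops to a single bond. Steps of two public data sets, computed anew, with the same pattern of forming, breaking and order-changing bonds between the same elements make up its class.

The reactant is a neutral open chain that holds a ketene and an imine, joined through C3-C7. C2 is the central carbon of the ketene, with a double bond to oxygen and a double bond to C3. C3 bears an amino group beside its bonds to C2 and C7. C7 is the imine carbon and bears a methyl group, and N9, the imine nitrogen, bears a methyl group as well. Read from the ketene end, the stretch runs C2, C3, C7, N9, so its two ends are the atoms that have to be joined. The step takes one molecule to one isomer: no atom is gained or lost, no hydrogen shifts, and neither structure as drawn has a formal charge. At the saddle point the reacting atoms form a ring of four atoms.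

New in the product is a four-membered unsaturated lactam ring. N9, with its methyl group, is now an amide nitrogen on the carbonyl carbon C2, and the ring double bond joins C3, with its amino group, to C7, with its methyl group.

The geometries come from B3LYP-D3(BJ)/def2-SVP; the barriers, electronic energies in the gas phase, count from the minimum at the reactant end of the path. At M06-2X/def2-TZVP this step's barrier is 12.2 kcal/mol, at ωB97M-V/def2-TZVP 10.8 kcal/mol: a move by -1.4 kcal/mol. Over 261 steps of the class, computed alike, that change has a median of -1.6 kcal/mol; its middle eight tenths run from -2.2 kcal/mol to -1.2 kcal/mol: this step lies inside that span. For a next step of this class computed alike: add the class's median to the barrier at M06-2X/def2-TZVP and allow for 0.6 kcal/mol: in eight of ten or more of these steps the sum lay that near the barrier at ωB97M-V/def2-TZVP. This step's own sum, 10.6 kcal/mol, misses its barrier at ωB97M-V/def2-TZVP by 0.2 kcal/mol: within the allowance; without the median added the miss is 1.4 kcal/mol; this step is itself among the 261 steps counted.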